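The bonds to make and break in `CC[C:8](=[O:5])/[CH:7]=[C:3](/C)[O:1][C:2](=O)c1ccc(Br)cc1>>CC/[C:8]([O:5][C:2](=O)c1ccc(Br)cc1)=[CH:7]/[C:3](C)=[O:1]` sit on the acyl carbon C2. O5-C2 forms. O1-C2 breaks. The acyl carbon C2 moves from oxygen O1 to oxygen O5. Keep the labels straight on the reactant. It is a para-bromobenzoate ester: C2 carries its own carbonyl oxygen and the para-bromophenyl ring, and its single-bonded oxygen O1 sits on C3. C3 carries a methyl group and is double-bonded to C7, a carbon with one hydrogen. C7 is joined to the ketone carbon C8, which carries an ethyl group and is double-bonded to O5. Read as a chain, that gives five atoms, O1, C3, C7, C8 and O5, with an oxygen at each end and C2 attached to the O1 end. In the product, O5-C8 drops to a single bond, C8-C7 rises to a double bond, C7-C3 drops to a single bond and C3-O1 rises to a double bond. O5 now bears the acyl group, C8 is an alkene carbon carrying that ester oxygen, and O1 is a ketone oxygen on C3.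

This reaction's class has a card (a summary in numbers, counted over reactions of one class), which rests on 36 reactions of our own computing; each is, as drawn, a 1,5-shift of an acyl group between the two oxygens of an enol ester of a 1,3-dicarbonyl compound; they all start from an enol ester formed at the acetyl group of a 1,3-diketone or the formyl group of a 3-oxoaldehyde with an aryl or hetaryl group on the ketone carbon, on the shifting acyl carbon or on the middle carbon; they have 17 to 21 non-hydrogen atoms in all. At ωB97M-V/def2-TZVP//B3LYP-D3(BJ)/def2-SVP in the gas phase, all energies are electronic; a barrier counts from the minimum at the reactant end of the path. The card's barriers: median 15.4 kcal/mol; eight in ten from 12.2 kcal/mol to 17.8 kcal/mol. The card's test on itself: each member is left out in turn and given the median of the others; the mean absolute error is 1.8 kcal/mol, and 58% of the estimates lie within two kcal/mol. Made without this reaction, the estimate is 15.3 kcal/mol. Computed, this reaction's barrier comes to 16.1 kcal/mol. This reaction's barrier falls inside the span of eight of ten of the card's barriers. The estimate is 0.8 kcal/mol too low; this miss is smaller than the card's mean error, 1.8 kcal/mol. At the saddle point, the card has O5-C2 between 1.68 Å and 1.78 Å in eight of ten reactions and estimates 1.75 Å; calculated: 1.71 Å; the card has O1-C2 between 1.68 Å and 1.78 Å in eight of ten reactions and estimates 1.76 Å; calculated: 1.71 Å.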